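`CC(C)(C)[C@@H:1]1[CH:4]=[CH:9][CH2:7][N:6]=[N:3]1`

Which of the bonds among C1, C4, C9, C7, N6 and N3 have to be made, and which broken, in `CC(C)(C)[C@@H:1]1[CH:4]=[CH:9][CH2:7][N:6]=[N:3]1>>CC(C)(C)/[CH:1]=[CH:4]\[CH:9]=[CH2:7].[N:6]#[N:3]`?

As drawn, from left to right, this step is a retro-Diels-Alder loss of dinitrogen from a 3,6-dihydropyridazine to a diene.

Two bonds break: C1-N3 and C7-N6, the two ring bonds that tie the nitrogen pair to carbon. No bond is made between atoms that stood apart in the reactant. The remaining changes lie in bonds that are already there. C1-C4 rises to a double bond. C9-C7 rises to a double bond. C4-C9 drops to a single bond. N6-N3 rises to a triple bond.

What does the starting molecule look like, atom by atom? The reactant, `CC(C)(C)[C@@H:1]1[CH:4]=[CH:9][CH2:7][N:6]=[N:3]1`, is a six-membered ring of four carbons and two nitrogens. Going round it, C1 is singly bonded to C4, C4 is double-bonded to C9, C9 is singly bonded to C7, C7 is singly bonded to N6, N6 is double-bonded to N3, and N3 is singly bonded back to C1. All six ring bonds change in this step: two break and four change their order.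

What do the reacting atoms carry? C1 bears the tert-butyl group and one hydrogen, and it is the one stereocentre of the molecule. C7 is a methylene carbon with two hydrogens. C4 and C9 bear one hydrogen each. N3 and N6 bear no substituent. The two carbons that are bonded to nitrogen therefore differ: the tert-butyl group stands on C1, and C7 has hydrogens alone. Next to C1 on the ring stand N3 and the alkene carbon C4.

What comes out at the other end? Two molecules do. The first, `[N:6]#[N:3]`, is dinitrogen, made of N6 and N3 with nothing attached to either atom. The second is the diene `[CH2:7]=[CH:9]/[CH:4]=[CH:1]\C(C)(C)C`, an open chain of four carbons in the order C1, C4, C9, C7. Its double bonds lie at C1-C4 and C9-C7, with a single bond at C4-C9 between them. The tert-butyl group stays on C1, which is now an alkene carbon with one hydrogen, and C7 is the terminal methylene carbon. The stereocentre at C1 is gone in the diene. As drawn, the tert-butyl group and C9 stand cis across C1-C4.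

At B3LYP-D3(BJ)/def2-SVP in the gas phase: electronic energies, counted from the minimum at the reactant end of the path; a bond's progress is the share made of its change in Wiberg bond order between the path's two ends. This step's barrier is 16.4 kcal/mol and its reaction energy -26.7 kcal/mol. The saddle point in numbers: C1-N3 1.80 Å (bond order 0.59) and C7-N6 1.97 Å (bond order 0.50).

The 274 steps of its class, computed alike, have a median of 38% for how far the two breaking bonds have come at the saddle point, and eight of ten lie between 35% and 41%; here it is 44% on the mean: this step lies over the upper end of that span. These steps split at their median reaction energy, -31.5 kcal/mol: the more downhill half has its saddle points at a median of 38%, the other half at 39%: within a point of each other: in this class the two halves do not part; this step is of the less downhill half. From class to class: of the 87 classes computed alike, the third whose median reaction energies are the most downhill (-107.9 kcal/mol to -31.5 kcal/mol) has its classes' saddle points at a median of 27%, the middle third 39%, the third at the uphill end (-9.5 kcal/mol to +39.7 kcal/mol) 51%; this step's class, at -31.5 kcal/mol, is of the first third; for related steps textbooks know this direction, the more downhill the earlier the saddle point, as the Hammond postulate. In this step's class the bonds have come within 3 points of the class's median in eight of ten or more of the steps: so much to allow for on a next step of the class.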